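`C[SiH:8](C)[O:4]/[CH:7]=[CH:1]\[C:2](c1ccncc1)=[O:3]`

Si8 carries two methyl groups and a hydrogen and is bonded to O4, while C2, the carbon that bears O3, carries a pyridine ring: `C[SiH:8](C)[O:4]/[CH:7]=[CH:1]\[C:2](c1ccncc1)=[O:3]>>C[SiH:8](C)[O:3]/[C:2](c1ccncc1)=[CH:1]\[CH:7]=[O:4]`.

As drawn, from left to right, this step is a 1,5-shift of a silyl group between the two oxygens of a silyl enol ether of a 1,3-dicarbonyl compound.

What joins the two oxygens in the reactant? A chain of three carbons does. O4 is bonded to C7, and C7 carries one hydrogen and a double bond to C1. C1 carries one hydrogen and a single bond to C2. C2 is a ketone carbon, with O3 as its carbonyl oxygen. The double bond between C1 and C7 is drawn with O4 and C2 on the same side. One end of the chain therefore holds a silylated oxygen, and the other holds a carbonyl oxygen with no silicon on it.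

Which bonds to silicon change? O3-Si8 forms and O4-Si8 breaks. One bond forms and one breaks. The two methyl groups and the hydrogen stay on Si8.

What happens along the carbon chain? C7-O4 rises to a double bond and C2-C1 rises to a double bond. O3-C2 drops to a single bond and C1-C7 drops to a single bond.

Does the pyridine ring take part? None of its bonds stands among those that change, and it stays on C2.

What is new in the product? C7 is now an aldehyde carbon, and C2 now bears a silylated oxygen. O3 and C7 are drawn on the same side of the new double bond.

Gas phase, electronic energies, barriers from the reactant at its lowest located minimum; the geometries come from B3LYP-D3(BJ)/def2-SVP.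

From B3LYP-D3(BJ)/def2-SVP to B3LYP-D3(BJ)/def2-TZVP this step's barrier goes from 7.8 kcal/mol to 8.6 kcal/mol: by +0.8 kcal/mol.

Of its class 49 steps are computed alike: for them that move has a median of +0.8 kcal/mol, and eight of ten lie between +0.2 kcal/mol and +1.5 kcal/mol: this step lies inside that span.

A next step of this class computed alike: its barrier at B3LYP-D3(BJ)/def2-SVP plus the class's median, give or take 0.7 kcal/mol, is what to expect at B3LYP-D3(BJ)/def2-TZVP: it held in eight of ten or more of these steps.

Held against this step: the sum, 8.6 kcal/mol, lies 0.0 kcal/mol from the barrier at B3LYP-D3(BJ)/def2-TZVP, 8.6 kcal/mol: inside the allowance.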